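`C[C:5](=[O:3])[N:9](c1ccc(Br)cc1)[SiH3:2]>>C/[C:5]([O:3][SiH3:2])=[N:9]\c1ccc(Br)cc1`

`CC[N:9]([SiH3:2])[C:5](C)=[O:3]>>CC/[N:9]=[C:5](\C)[O:3][SiH3:2]`

The two reactions drawn here belong to one class: read from left to right, each is a 1,3-shift of a silyl group from nitrogen to oxygen.

What stays the same is the acetamide core: in both the 4-bromophenyl member and the ethyl member, a methyl group sits on the carbonyl carbon C5, C5 is double-bonded to O3 and single-bonded to N9, and N9 carries a silyl group through its silicon atom, Si2. These are the four reacting atoms, and they change in the same way in both reactions. Si2-O3 forms and Si2-N9 breaks. In the same step, N9-C5 rises to a double bond and C5-O3 drops to a single bond. The one group that is changed is the third substituent on N9, so it sits directly on a reacting atom, the atom that gives up silicon. The 4-bromophenyl member has a benzene ring there, joined to N9 through a ring carbon, with the bromine on the ring carbon opposite that point of attachment. The ethyl member has an ethyl group there, joined to N9 through its methylene carbon. Each product is a silyl imidate, with the silyl group on O3 and the 4-bromophenyl or ethyl group still on N9.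

The geometries come from B3LYP-D3(BJ)/def2-SVP for both levels; a barrier means, for both members, the height above the reactant at its lowest located minimum; electronic energy and the gas phase hold for every barrier here; two barriers that lie 1.0 kcal/mol or less apart count as too close to call. The barriers at B3LYP-D3(BJ)/def2-SVP are 12.2 kcal/mol for the 4-bromophenyl member and 13.6 kcal/mol for the ethyl member; between the two lies a gap of 1.4 kcal/mol, the 4-bromophenyl member being the lower. At ωB97M-V/def2-TZVP the barrier is 10.7 kcal/mol for the 4-bromophenyl member and 11.3 kcal/mol for the ethyl member; at 0.6 kcal/mol apart the two are too close to call. The barriers move by -1.5 kcal/mol for the 4-bromophenyl member and by -2.3 kcal/mol for the ethyl member between B3LYP-D3(BJ)/def2-SVP and ωB97M-V/def2-TZVP: the gap (the ethyl member's barrier less the 4-bromophenyl member's) goes from +1.4 kcal/mol to +0.6 kcal/mol and so moves by 0.8 kcal/mol. Taking the counted pairs of the class together, 244 pairs of 171 reactions, the median size of a barrier's move is 2.1 kcal/mol, that of a gap's move 0.4 kcal/mol; 0.8 kcal/mol or less holds for eight of ten gaps; counted over the 162 pairs whose gap is called at B3LYP-D3(BJ)/def2-SVP: the same order at ωB97M-V/def2-TZVP in 134, the other order in none, too close to call in 28; this pair is one of those counted. When a further pair of the class is taken up, take the gap at B3LYP-D3(BJ)/def2-SVP as the estimate of the gap at ωB97M-V/def2-TZVP, usually to within 0.8 kcal/mol; a barrier by itself moves by 2.1 kcal/mol in the median, at least twice as far as a gap (0.4 kcal/mol); what is counted is how the change of level carries through a pair, not the error of either level. The gap of this pair moves by 0.8 kcal/mol, which lies within the 0.8 kcal/mol of eight in ten; and the order that is called at B3LYP-D3(BJ)/def2-SVP cannot be called at ωB97M-V/def2-TZVP.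

How often such an estimate holds was counted on some computed cases of the class; for further cases it may hold less often.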